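On seeing the two structures, the forecaster pictured a single motion in which two events would happen at once. The forecaster reasoned that the isopropyl carbon would shift from the quaternary carbon to the imine carbon next door, while a hydrogen of the ethyl group would be handed to the imine nitrogen. The forecaster thought that the amino group could support the carbon that gives up the isopropyl group. It reasoned that the nitrogen should be a reasonable place for the hydrogen to land.

The forecaster argued that the molecule would have little to help it in this motion. It reasoned that a strong carbon-carbon bond and a strong carbon-hydrogen bond would both have to be given up in one stroke, so a very high barrier was expected. The forecaster judged that the two sides should be close in energy, so the transition state was expected to be central. For a central hydrogen transfer the forecaster pictured the hydrogen roughly equidistant from carbon and nitrogen. Both bonds to it were expected to be stretched by like amounts.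

Now the structures themselves. The reactant is `[H]/[N:4]=[CH:3]/[C:6](N)([CH2:9]C)[CH:7](C)C` and the product is `C/[CH:9]=[C:6](\N)[CH:3]([NH2:4])[CH:7](C)C`. Between the two pictures C9-H9 breaks and N4-H9 forms, which is the hydrogen transfer. C7-C6 breaks and C3-C7 forms, which is the shift of the isopropyl group. In the drawn structures C3-N4 drops to a single bond and C6-C9 rises to a double bond. The reacting atoms form a ring of six atoms at the saddle point.

For the geometry there, the calculation gives lengths of 1.95 Å for C9-H9 and 1.89 Å for C7-C6 and 1.08 Å for N4-H9 and 2.33 Å for C3-C7 at the transition state. A word on terms comes next: by bond order is meant the Wiberg bond order in the IAO basis, by charge the IAO charge, at B3LYP-D3(BJ)/def2-SVP on the data set's geometries. For the hydrogen, the calculation gives a C9-H9 bond order of 0.17 at the transition state and an N4-H9 bond order of 0.71. For the isopropyl carbon it gives a C7-C6 bond order of 0.56 and a C3-C7 bond order of 0.20. The two bonds of the backbone show a C3-N4 bond order of 1.51 and a C6-C9 bond order of 1.19. On how far the hydrogen transfer has come: C9-H9 has made 82% of its change in bond order, and N4-H9 has made 77% of its change in bond order. On the carbon shift: C7-C6 has made 40% of its change in bond order, and C3-C7 has made 21% of its change in bond order. Setting the breaking bonds side by side, C9-H9 is further along than C7-C6 at the transition state. Among the forming bonds, N4-H9 is further along than C3-C7 at the transition state. Over all four, the four forming and breaking bonds have made 55% of their change in bond order on average at the transition state. The charges at the two carbons that form the new double bond are also of interest to a bench chemist: the calculation gives -0.47 e on C9 and 0.14 e on C6.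

Then the energies, and the convention for them: energies are given in electronic energy at B3LYP-D3/TZVP in the gas phase, unless something else is named, and a barrier is counted from the reactant as the data set optimised it on its own. Bond orders and charges are ours, at B3LYP-D3(BJ)/def2-SVP on the geometries of the RGD1 data set; the energies are that set's own, at B3LYP-D3/TZVP; the set assigned the saddle point to this reaction with a trained classifier, and it reports no path followed from it at a DFT level. The data set lists this step in the opposite direction: the side told here as the reactant is the one that it lists as the product, and the barrier told here is counted from the data set's own energies of the saddle point and of that side. The calculation gives a 79.8 kcal/mol barrier in electronic energy at B3LYP-D3/TZVP in the gas phase (above the reactant as the data set optimised it on its own). Between the two sides it gives a -2.5 kcal/mol reaction energy in electronic energy at B3LYP-D3/TZVP in the gas phase (between the molecules of the two sides, each as the data set optimised it on its own). For the way back it gives an 82.3 kcal/mol reverse barrier in electronic energy at B3LYP-D3/TZVP in the gas phase (above the product as the data set optimised it on its own).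

That leaves the verdicts, item by item. On the height of the barrier: the blind forecast of 68.0 kcal/mol for the barrier in electronic energy at B3LYP-D3/TZVP in the gas phase (above the reactant as the data set optimised it on its own) lies 11.8 kcal/mol under the calculated value. On the place of the transition state: the blind forecast that the transition state would be central holds: the transition state is central. On the breaking bond to hydrogen: the blind forecast of 1.38 Å for C9-H9 at the transition state is 0.57 Å shorter than the calculated value. On the forming bond to hydrogen: the forecast of 1.32 Å for N4-H9 is 0.24 Å longer than the calculated value.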